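How high is the climb for this step, and what do the reacting bonds look like at the top?

The step as drawn: `c1(nc2ccc(F)cc2[nH]1)[CH2:5]c1c[nH]c2c1cccc2F.c1cc2C([N:1]([O:2])C(=O)c2cc1)=O>>c12c(c([CH:5]c3nc4ccc(F)cc4[nH]3)c[nH]1)cccc2F.c1ccc2c(c1)C(=O)[N:1]([OH:2])C2=O`

In kind, the step is a hydrogen atom transfer to the phthalimide N-oxyl radical.

Left side first. In the substrate, C5 is a methylene carbon holding two hydrogens, one of them H5, and it joins two fused ring systems, each through a carbon of its five-membered ring. One is a benzimidazole, bonded to C5 at the carbon between its two nitrogens; the other is an indole. Each carries one fluorine on its six-membered ring. In the phthalimide oxyl, O2 is the radical centre, bonded to N1, and N1 sits between two carbonyl groups in a five-membered ring. On the right, the former H5 sits on O2, and C5 is the radical centre with one hydrogen remaining. So C5-H5 breaks and H5-O2 forms.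

Two questions on geometry. Where does H5 sit between C5 and O2 in the transition structure? And what length does N1-O2, right beside the oxygen that receives H5, have in each of the three structures?

The transition state has H5-O2 at 1.33 Å and C5-H5 at 1.26 Å at the saddle, with N1-O2 of length 1.31 Å at the transition state. For comparison, the reactant side has C5-H5 measuring 1.09 Å at the reactant end of the path and N1-O2 at 1.25 Å at the path's reactant end. The product side has an H5-O2 distance of 0.97 Å in the path's last minimum and N1-O2 at 1.36 Å at the product end of the path.

Now the energies. For these, barriers are counted from the partners' complex, as gas-phase free energy (298 K and 1 atm, low modes after Grimme). A neural network potential named OrbMol v2 gave the coordinates and energies. The potential approximates ωB97M-V with def2-TZVPD. The electronic energies were corrected by a small network taught on related steps at the potential's target DFT level.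

So how high is the climb? The step needs a barrier that comes to 13.9 kcal/mol. The barrier is counted from a single arrangement and conformer of the partners, and a lower one is not ruled out.

And where does the step come out? On balance it has a -7.1 kcal/mol reaction energy from one end of the path to the other, the products staying together as one complex. Thermal terms come from the uncorrected potential.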